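What sits on the reacting atoms in `CO[C:1]1=[C:2](OC)[C@@H:4](Cc2ccccc2)[C:7]1=O>>CO[C:1](/[C:2](OC)=[CH:4]\Cc1ccccc1)=[C:7]=O`? C1 and C2 each carry a methoxy group, and the two are joined by a double bond. C4 carries one hydrogen and a benzyl group, and it is a stereocentre as drawn. C7 is a carbonyl carbon, bonded to C1 on one side and to C4 on the other.

What kind of skeleton is this? The reactant holds a four-membered carbocycle with a ketone and an alkene inside it. The phenyl ring of the benzyl group is a separate ring, joined through a methylene group.

Which bond is lost? C7-C4 breaks. It is the single bond between the carbonyl carbon and the carbon bearing the benzyl group. No bond forms between atoms that were apart, so the cycle opens and its carbons become a chain running from C7 through C1 and C2 to C4.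

What becomes of the other bonds in that chain? C7-C1 rises to a double bond. C7 keeps its double bond to oxygen, so it now has two double bonds, and this end of the chain is a ketene. C2-C4 rises to a double bond, and C1-C2 drops to a single bond. The alkene of the product therefore lies between C2 and C4, where the reactant had a single bond.

Where do the substituents end up? The methoxy group on C1 stands on the substituted carbon of the ketene. The methoxy group on C2 stands on the alkene. C4 keeps its hydrogen and its benzyl group, and with its double bond to C2 it is no longer a stereocentre. The product as drawn, `COC(=C=O)/C(=C\Cc1ccccc1)OC`, is open-chain apart from the phenyl ring.

No structure was relaxed in a solvent: each number there rests on single points at the gas-phase geometries and is set against the gas phase; energies are electronic, at B3LYP-D3(BJ)/def2-SVP, the barrier counted from the minimum at the reactant end of the path; 0.5 kcal/mol or less counts as about the same. The calculation finds a barrier of 32.2 kcal/mol in the gas phase for this ring opening.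

With the conductor-like model, acetonitrile raises the barrier by 0.8 kcal/mol; toluene raises it by 0.5 kcal/mol: the second counts as about the same as in the gas phase. With SMD, acetonitrile raises the barrier by 0.8 kcal/mol; toluene raises it by 0.6 kcal/mol. Which of the two continuum models is used, the conductor-like one or SMD, moves the barrier by no more than 0.5 kcal/mol for either solvent.

The charges are IAO charges. The labelled atoms are the carbons of the cycle as drawn, C1 and C2 with their methoxy groups, C4 with its benzyl group and C7 with its oxygen; at them C7-C4 breaks, C7-C1 rises to a double bond, C2-C4 rises to a double bond and C1-C2 drops to a single bond. The labelled atoms bear about as much charge, whatever its sign, at the transition state as at the reactant end of the path. Of every 100 steps computed alike whose labelled atoms bear about as much charge, signs aside, at the transition state, acetonitrile in the conductor-like model lowers the barrier in 46, leaves it about the same in 36 and raises it in 18: this step is one of the 18 with the higher barrier; in SMD acetonitrile raises this step's barrier.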